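Across `N#Cc1ccc([C:3]2=[CH:8][CH2:4][O:5][S@:9](=O)[CH2:7]2)cc1>>N#Cc1ccc([C:3]([CH:8]=[CH2:4])=[CH2:7])cc1.O=[S:9]=[O:5]`, two bonds have to break, C7-S9 and C4-O5, and three have to rise to double bonds, C7-C3, C8-C4 and O5-S9, while C3-C8 drops to a single bond. The step drawn here, read from left to right, is a retro-hetero-Diels-Alder loss of sulfur dioxide from a sultine to a diene. Start with the reactant, `N#Cc1ccc([C:3]2=[CH:8][CH2:4][O:5][S@:9](=O)[CH2:7]2)cc1`. It holds a six-membered ring of four carbons, one oxygen and one sulfur. Going round the ring the atoms are C3, C8, C4, O5, S9 and C7, and C7 is bonded back to C3. The one carbon-carbon double bond of the ring lies between C3 and C8. C3 carries the aryl group, a benzene ring with a cyano group para to the point of attachment. C8 bears one hydrogen. C4 is a methylene between C8 and O5, and C7 is a methylene between C3 and S9. O5 is the ring oxygen, singly bonded to C4 and to S9. S9 carries a second oxygen, doubly bonded and outside the ring, and S9 is a stereocentre as drawn. The four carbons form a chain that runs C7, C3, C8, C4, with the sulfur attached at one end and the ring oxygen at the other. No hydrogen changes its atom in this step, and the benzene ring and the cyano group stand outside all the bonds that change. The product side is the diene `[CH2:4]=[CH:8][C:3](=[CH2:7])c1ccc(C#N)cc1`, its aryl group still on C3, with C7 and C4 as terminal methylene ends, and `O=[S:9]=[O:5]`, in which S9 bears O5 and the second oxygen and nothing else. Gas phase, electronic energies, barriers from the reactant at its lowest located minimum; the geometries come from B3LYP-D3(BJ)/def2-SVP. This step's barrier is 19.0 kcal/mol at B3LYP-D3(BJ)/def2-SVP and 23.3 kcal/mol at ωB97M-V/def2-TZVP: it moves by +4.3 kcal/mol. Its class, 105 steps computed alike, has a median of +4.9 kcal/mol for that change, with eight of ten from +3.5 kcal/mol to +7.6 kcal/mol: this step lies inside that span. For a next step of this class computed alike: add the class's median to the barrier at B3LYP-D3(BJ)/def2-SVP and allow for 2.7 kcal/mol: in eight of ten or more of these steps the sum lay that near the barrier at ωB97M-V/def2-TZVP. For this step too the sum came within the allowance: 23.9 kcal/mol, 0.6 kcal/mol from its barrier at ωB97M-V/def2-TZVP; without the median added the miss is 4.3 kcal/mol; this step is itself among the 105 steps counted.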